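Which bonds have to be made and broken in `[CH:7]#[N+:2][O-:6].C[C:9]1=[CH:3]C1>>C[C@@:9]12C[C@@H:3]1[O:6][N:2]=[CH:7]2`?

As drawn, from left to right, this step is a 1,3-dipolar cycloaddition of a nitrile oxide to an alkene.

Two bonds form: C7-C9 and O6-C3. C9-C3 drops to a single bond, and C7-N2, triple on the left, is double on the right.

Which atoms carry these bonds? In the nitrile oxide, C7 bears one hydrogen, N2 carries a formal positive charge and O6 a formal negative charge. The alkene is a three-membered carbon ring: C9 bears a methyl group, C3 bears one hydrogen, and the third ring atom is a methylene carbon.

What stands on the right? The product carries no formal charge. Its five-membered ring of C7, N2, O6, C3 and C9 shares the C9-C3 bond with the three-membered ring.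

A solvent model enters by single points alone, on the geometries optimised in the gas phase; the zero of every barrier is the separated molecules; barriers are told in electronic energy, at B3LYP-D3(BJ)/def2-SVP.

The barrier of this step is 9.4 kcal/mol in the gas phase, 10.1 kcal/mol in a conductor-like polarizable continuum model of toluene: the change of medium shifts the barrier by +0.7 kcal/mol.

Across the 1,540 steps counted in this class, eight of ten shifts lie from +0.5 kcal/mol to +1.5 kcal/mol, around a median of +0.9 kcal/mol; this step is one of the counted; it lies within that span.

With a further step of the class in view, add 0.9 kcal/mol to its barrier in the gas phase to estimate the one in the conductor-like model of toluene, in most cases within 0.6 kcal/mol, the span's greatest distance from the median; the margin is on the shift alone, not on how true the continuum model is; the margin of this class is larger than half of its median shift (0.6 kcal/mol against 0.9 kcal/mol): in eight of ten counted steps the barrier shifts the same way, by +0.5 kcal/mol at one end and +1.5 kcal/mol at the other.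

This step's barrier by the rule is 9.4 kcal/mol plus 0.9 kcal/mol, which is 10.3 kcal/mol; the calculation in the conductor-like model of toluene gives 10.1 kcal/mol; the two lie 0.2 kcal/mol apart, inside the margin; without the 0.9 kcal/mol of the rule the gap is 0.7 kcal/mol.

How often such an estimate holds was counted on some computed cases of the class; for further cases it may hold less often.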